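Draw the two partners and read off what sits on each reacting atom. In `C[N:1]=[N+:3]=[N-:2]` the chain has three nitrogens: N1 carries a methyl group, N3 stands in the middle, and N2 at the free end carries nothing. In `O=[N+]([O-])c1cccc([C:9]#[CH:5])c1` the triple bond joins C9 and C5. C9 carries the benzene ring, with a nitro group in the meta position of that ring, and C5 carries only a hydrogen. Each end of the nitrogen chain can bond to either end of the triple bond. That leaves two ways to pair the atoms, and they lead to two different compounds.

The path called substituted carbon at terminal nitrogen is drawn as `C[N:1]=[N+:3]=[N-:2].O=[N+]([O-])c1cccc([C:9]#[CH:5])c1>>C[n:1]1[n:3][n:2][c:9](-c2cccc([N+](=O)[O-])c2)[cH:5]1`. Here N1-C5 forms and N2-C9 forms, and the product is `C[n:1]1[cH:5][c:9](-c2cccc([N+](=O)[O-])c2)[n:2][n:3]1`. In that ring C5, with its hydrogen, stands between the methyl-bearing nitrogen and the carbon that carries the benzene ring. The path called substituted carbon at substituted nitrogen is drawn as `C[N:1]=[N+:3]=[N-:2].O=[N+]([O-])c1cccc([C:9]#[CH:5])c1>>C[n:1]1[n:3][n:2][cH:5][c:9]1-c1cccc([N+](=O)[O-])c1`. Here N1-C9 forms and N2-C5 forms, and the product is `C[n:1]1[n:3][n:2][cH:5][c:9]1-c1cccc([N+](=O)[O-])c1`. In that ring the methyl-bearing N1 and C9 are direct neighbours. Each product holds a five-membered ring of three nitrogens and two carbons, and on each path two new bonds form.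

Anyone planning this reaction has a few open questions. How far have the new bonds come at each transition state? How high is each barrier? Can the calculation name one of the two paths as the one with the smaller barrier? And what separates the two transition states?

Start with the bonds. The charges are IAO charges and the bond orders are of Wiberg's kind, in the IAO basis, at B3LYP-D3(BJ)/def2-SVP. How far have the two new bonds come on the path to the first product? N1-C5 has made 23% of its change in bond order at the transition state of the substituted carbon at terminal nitrogen path, and N2-C9 has made 20% of its change in bond order. The rival path gets the same question. N1-C9 has made 20% of its change in bond order at the transition state of the substituted carbon at substituted nitrogen path, and N2-C5 has made 24% of its change in bond order.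

Now the energies, and one convention comes ahead of any number: the setting, unless another is named: electronic energy, ωB97M-V/def2-TZVP//B3LYP-D3(BJ)/def2-SVP, the gas phase, with a barrier measured from the separated molecules. Both paths start from the same two molecules. Set side by side, the barrier in electronic energy above the separated molecules at ωB97M-V/def2-TZVP//B3LYP-D3(BJ)/def2-SVP in the gas phase on the substituted carbon at terminal nitrogen path, 19.4 kcal/mol, and that on the substituted carbon at substituted nitrogen path, 18.6 kcal/mol, are about the same. As a single figure, the barrier in electronic energy above the separated molecules at ωB97M-V/def2-TZVP//B3LYP-D3(BJ)/def2-SVP in the gas phase of the substituted carbon at substituted nitrogen path and that of the substituted carbon at terminal nitrogen path lie 0.8 kcal/mol apart, which counts as about the same. The substituted carbon at substituted nitrogen path and the substituted carbon at terminal nitrogen path lie too close to name a winner.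

Next, the transition states themselves. Is one new bond running out in front on either path? At the transition state of the substituted carbon at terminal nitrogen path, N1-C5 and N2-C9 are about equally far along. At the transition state of the substituted carbon at substituted nitrogen path, N2-C5 and N1-C9 are about equally far along. And where do the transition states stand on the way from the partners to the products? The transition state is early in both paths.

Now the charges, atom by atom. For the bare nitrogen at the free end of the chain, the charge on N2 at the transition state of the substituted carbon at terminal nitrogen path, -0.16 e, and that at the transition state of the substituted carbon at substituted nitrogen path, -0.15 e, are about the same. For the methyl-bearing nitrogen, the calculation places -0.18 e on N1 at the transition state of the substituted carbon at terminal nitrogen path and -0.20 e on N1 at the transition state of the substituted carbon at substituted nitrogen path. The carbon that carries the benzene ring shows -0.06 e on C9 at the transition state of the substituted carbon at terminal nitrogen path and -0.02 e on C9 at the transition state of the substituted carbon at substituted nitrogen path. The carbon that carries the hydrogen shows -0.18 e on C5 at the transition state of the substituted carbon at terminal nitrogen path and -0.20 e on C5 at the transition state of the substituted carbon at substituted nitrogen path.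

The two products remain. Do they differ in energy? The reaction energy in electronic energy between the separate, relaxed molecules of the two sides at ωB97M-V/def2-TZVP//B3LYP-D3(BJ)/def2-SVP in the gas phase on the substituted carbon at terminal nitrogen path, -77.5 kcal/mol, is lower than that on the substituted carbon at substituted nitrogen path, -74.5 kcal/mol. Last, the same pair of barriers once more: the barrier in electronic energy above the separated molecules at B3LYP-D3(BJ)/def2-SVP in the gas phase on the substituted carbon at terminal nitrogen path, 14.0 kcal/mol, and that on the substituted carbon at substituted nitrogen path, 13.0 kcal/mol, are about the same.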